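How high is the barrier between this aryl radical and its closed ring? The step as drawn is `O(c1c([C@]2(C(=O)Nc3c2ccc(C(F)(F)F)c3)O)cc(c[c:9]1)-c1ccccc1)C[CH:3]=[CH2:6]>>C1(=O)Nc2c([C@@]1(O)c1c3[c:9](cc(-c4ccccc4)c1)[CH2:6][CH:3]CO3)ccc(c2)C(F)(F)F`. As drawn, the step is a closure of a six-membered ring by an aryl radical on an allyl group.

The structures settle the bond changes. C9 is a ring carbon that has lost its hydrogen and carries the open valence. One neighbour of C9 is the ring carbon bearing the ether oxygen, and that oxygen holds the allyl chain, whose methylene end is C6. One bond forms, C6-C9, and the drawing shows no bond breaking. C6-C3 becomes a single bond, and the open valence of the product stands on C3.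

Other groups sit around the reacting atoms. A phenyl group stands on the same ring, separated from C9 by one ring carbon. On the far side of the ether-bearing carbon lies a carbon with a hydroxyl group, part of an amide ring fused to a benzene ring with a trifluoromethyl group. Does C6-C3 look like a double bond at the transition state, and how far apart are C6 and C9 there?

The reactant has C6-C3 measuring 1.32 Å at the start of the path. The transition state shows C6-C9 measuring 2.33 Å at the saddle, together with C6-C3 of length 1.34 Å at the transition state. The optimised product has C6-C9 measuring 1.51 Å in the path's last minimum and a C6-C3 distance of 1.49 Å at the product end of the path.

What does that transition state cost? For the energies, gas-phase free energy (298 K, 1 atm, low modes treated after Grimme) is meant, measured from the path's first minimum. The source of coordinates and energies is the neural network potential OrbMol v2. The calculation finds a 6.2 kcal/mol barrier for this closure. And where does the step finish? For the ring-closed product, the computed figure is a -37.7 kcal/mol reaction energy between the two end minima. One initial conformer stands behind the barrier. The potential stands in for ωB97M-V/def2-TZVPD.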